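In `Clc1ccccc1[CH2:4][C:2][Cl:3]>>Clc1ccccc1/[CH:4]=[CH:2]\[Cl:3]`, the bond H4-C2 has to be made and the bond H4-C4 has to be broken. The step drawn here, read from left to right, is a 1,2-shift of hydrogen in a singlet carbene. The reactant on the left is a chlorocarbene: C2 is a divalent carbon that bears no hydrogen and is bonded to Cl3 and to C4. C4 is a methylene carbon, and H4 is one of its two hydrogens. The benzene ring attached to C4 bears a chlorine in the ortho position, on the ring carbon next to the one bonded to C4. The carbons C4 and C2, which give up and take up H4, are direct neighbours. On the right stands a chloroalkene, an isomer of the reactant, in which C4-C2 rises to a double bond. Both molecules are neutral as drawn, with no formal charge on any atom. In the product C2 carries the former H4 beside Cl3, and C4 is left with one hydrogen. The double bond is drawn with the Z arrangement, Cl3 and the ring standing on the same side of C4-C2. The level is B3LYP-D3(BJ)/def2-SVP in the gas phase, for geometries and harmonic frequencies too; throughout this class one molecule becomes another; each reaction energy is the difference between the reactant and the product, each at its lowest located minimum: what the product side has, less what the reactant side has. A correction of +1.9 kcal/mol leads from this step's reaction energy of -62.7 kcal/mol in electronic energy to -60.8 kcal/mol with zero-point energy. Every vibration keeps some energy even at absolute zero, its zero-point energy; no molecule is gained or lost here, so the correction reflects stiffer or softer vibrations, not more or fewer of them. Class aside, over 14,077 computed steps in which one molecule becomes another, none larger than 26 non-hydrogen atoms, the median correction is 0.0 kcal/mol, four in five from -0.9 kcal/mol to +1.8 kcal/mol; where no class is known, nothing is added to the electronic reaction energy; keep a margin of 1.8 kcal/mol. Within the class, over 117 counted steps, the correction has its median at +1.6 kcal/mol; +0.8 kcal/mol to +2.0 kcal/mol holds four of five; the step told here stands inside that range. Knowing the class sharpens the estimate: add 1.6 kcal/mol to the electronic reaction energy of a further step to reach the one with zero-point energy, margin 0.8 kcal/mol, as far as that range reaches from the median; it is the correction's spread that the margin measures: how accurate the reaction energy is at this level is another matter. Here the rule by the count of molecules leaves -62.7 kcal/mol as it stands, and the calculation gives -60.8 kcal/mol: a gap of 1.9 kcal/mol, outside that rule's margin of 1.8 kcal/mol. With the class's median instead, -62.7 kcal/mol plus 1.6 kcal/mol makes -61.1 kcal/mol, 0.3 kcal/mol away from the computed -60.8 kcal/mol, inside the class's margin of 0.8 kcal/mol; of the two the class's rule lands nearer.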